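`CC(C)/[CH:1]=[S+:2]/[O-:9].O=[N+]([O-])c1cccc([C:8]#[CH:6])c1`

Two new bonds have to be made in this case: C1-C8 forms between the carbon end of the sulfine and the substituted carbon of the alkyne, and O9-C6 forms between the oxygen of the sulfine and the terminal carbon of the alkyne. In the same step, C1-S2 drops to a single bond and C8-C6 drops to a double bond. No drawn bond breaks.

The sulfine is `CC(C)/[CH:1]=[S+:2]/[O-:9]`. Its carbon, C1, carries one hydrogen and an isopropyl group and is double-bonded to S2. S2 bears a formal positive charge, and O9, attached to S2, bears a formal negative charge. As drawn, the isopropyl group stands trans to O9 across the carbon-sulfur double bond, and the hydrogen on C1 stands cis to O9.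

The alkyne is `O=[N+]([O-])c1cccc([C:8]#[CH:6])c1`. Its triple bond joins C6, which carries a hydrogen, to C8, which carries a benzene ring. The nitro group stands on that ring, meta to the position that holds C8.

The product is `CC(C)[C@@H:1]1[S:2][O:9][CH:6]=[C:8]1c1cccc([N+](=O)[O-])c1`, a neutral five-membered ring that runs C1, S2, O9, C6, C8 and closes back to C1. Sulfur and oxygen are neighbours in this ring, and the formal charges of the sulfine are gone. C1 keeps its hydrogen and its isopropyl group, is now bonded to S2 and C8, and is a stereocentre, drawn as one configuration. C6 keeps its hydrogen and is now bonded to O9. C8 keeps the nitrophenyl group, with the nitro group still meta, so the isopropyl and nitrophenyl groups stand on neighbouring ring atoms. At the transition state, the reacting atoms C1, S2, O9, C6 and C8 form a ring of five atoms.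

As drawn, this reaction is a 1,3-dipolar cycloaddition of a sulfine (a thiocarbonyl oxide) to an alkyne; a card of that class is counted over 49 such reactions that we have computed ourselves, each with a path that joins its two ends; all of them are computed here along the path that bonds the substituted carbon of the alkyne to the carbon end of the dipole, and vary in the group trans to the oxygen on the thiocarbonyl S-oxide's hydrogen-bearing carbon and in the group on the triple bond; of this reaction the same holds, and the card was counted without it. At ωB97M-V/def2-TZVP//B3LYP-D3(BJ)/def2-SVP in the gas phase, all energies are electronic; a barrier counts from the separated molecules. The card's barriers have a median of 16.8 kcal/mol, which is the card's estimate for this reaction; eight of ten lie between 14.8 kcal/mol and 23.4 kcal/mol. As an estimate for a member left out, the median of the others has a mean absolute error of 2.6 kcal/mol; for 53% of the members it lies within two kcal/mol. This reaction's barrier from the calculation itself is 20.6 kcal/mol. This barrier lies inside the span in which eight of ten of the card's barriers lie. The estimate missed by 3.8 kcal/mol, too low; that is larger than the card's mean error of 2.6 kcal/mol. At the saddle point, for C1-C8 the card's middle eight tenths run from 2.29 Å to 2.43 Å; the median of all, 2.35 Å, is the estimate; the calculated length, 2.40 Å, lies 0.05 Å from it; for O9-C6 the card's middle eight tenths run from 1.92 Å to 2.09 Å; the median of all, 2.02 Å, is the estimate; the calculated length, 1.94 Å, lies 0.08 Å from it. C1-C8 is the longer of the two forming bonds in the card's estimate and in the calculation alike. As judged by how far its bonds have changed, the saddle point is early.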